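How high is the barrier of this cobalt step? The drawing gives its start and its end: `[CoH:1]<-1(<-[CH2:2]=[CH:3]1CSc1nsc(n1)NC(=S)Nc1cc(c(Cl)cc1)C(F)(F)F)(<-[C-]#[O+])(<-[P:4](C)(C)C)<-[C-]#[O+]>>[Co:1](<-[C-]#[O+])(<-[P:4](C)(C)C)([C@@H:3]([CH3:2])CSc1nsc(n1)NC(Nc1ccc(Cl)c(C(F)(F)F)c1)=S)<-[C-]#[O+]`. The step is a hydride shift from cobalt to the end carbon of a bound alkene. The ligands of Co1 at the start include trimethylphosphine and two carbon monoxide ligands. Co1 also holds H1 and, side-on, the alkene carbons C2 and C3. From C3 the chain runs through a methylene and a sulfur to a thiadiazole ring, and a thiourea links that ring to a benzene ring bearing chlorine and trifluoromethyl. The source of the energies and structures is a neural network potential, OrbMol v2; OrbMol v2 was fitted to ωB97M-V/def2-TZVPD; a small network taught at that level on similar steps corrected energies and geometries alike. One arrangement of the ligands was computed. All three points were computed with paired spins, as a singlet.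

The forecaster saw the drawing, the kind of step, the method and a note on the starting form, and no number. The forecaster took the metal for a saturated cobalt hydride and charged much of the cost to the back-donation that the alkene would lose on its way to the hydride. It judged that the strongly donating phosphine would loosen the hold of cobalt on the hydride and make it mobile, which would lower the barrier. Hydride shifts on first-row metals seemed easy to it, and the thioether arm on C3 added only some steric cost, the trimethylphosphine being small. It pictured the saddle point as early, with the hydride only a little stretched from cobalt and still far from C2, in a contact already agostic in character. The product it saw as an unsaturated secondary alkyl that gave up the back-bonding of the alkene but gained a cobalt-carbon sigma bond. The new methyl group could add an agostic contact and the nearby sulfur perhaps some extra help, and on that balance it judged the step mildly downhill.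

The calculation answers the opening question. Values are gas-phase electronic energy, measured from the first minimum. The path takes a climb of 9.3 kcal/mol to the saddle point. A single starting conformer underlies the barrier. For the barrier the forecast was 12.0 kcal/mol, 2.7 kcal/mol too high. The step ends 2.5 kcal/mol above its start. On end minus start the forecaster said -4.0 kcal/mol, which is 6.5 kcal/mol too low. Electronic energies contain no zero-point energy, and a hydrogen moves in this step.

The geometry begins at the metal. On Co1, P4 starts opposite H1. The alkene starts turned across the bond from Co1 to H1 and must line up on the way. C2-H1 forms, and Co1-H1 and Co1-C2 pass into an agostic contact. Co1-H1 goes from 1.46 Å in the starting form to 1.49 Å at the top of the barrier and to 1.76 Å in the final form. On Co1-H1 in the transition state the forecaster offered 1.52 Å, which is 0.03 Å too long. C2-H1 goes from 1.62 Å at the top of the barrier to 1.16 Å in the final form. For C2-H1 at the saddle point the guess stood at 1.70 Å, 0.08 Å too long. At the top of the barrier Co1-C2 measures 2.10 Å; it is 2.05 Å in the starting form and 2.22 Å in the final form. The carbon chain and the phosphine follow. C3-C2 is 1.40 Å in the starting form, 1.41 Å at the top of the barrier and 1.50 Å in the final form. Co1-C3 is 2.06 Å at the top of the barrier and 1.96 Å in the final form. Co1-P4 comes to 2.17 Å at the top of the barrier, against 2.22 Å in the starting form and 2.20 Å in the final form. Two angles describe the moving hydrogen. At the top of the barrier the angle C3-Co1-H1 comes to 88°. The angle Co1-H1-C2 is 85° at the top of the barrier. At the end H1 and C2 are held by Co1 in an agostic contact that is not drawn. The calculation did not choose which carbon ends on cobalt; the drawing set it.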